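`C=C/[CH:9]=[N+:1](/C)[O-:4].C[C:5](C)=[CH:2]C(F)F`

I read the groups before anything else. C9 carries a vinyl group and one hydrogen, and it is double-bonded to N1. N1 carries a methyl group and O4. N1 holds the positive formal charge and O4 the negative one. On the other molecule, C5 carries two methyl groups. Its double-bond partner C2 carries the difluoromethyl group and one hydrogen.

I write the whole step down: `C=C/[CH:9]=[N+:1](/C)[O-:4].C[C:5](C)=[CH:2]C(F)F>>C=C[C@@H:9]1[N:1](C)[O:4][C:5](C)(C)[C@H:2]1C(F)F`.

As drawn, from left to right, this step is a 1,3-dipolar cycloaddition of a nitrone to an alkene.

C9-C2 forms. O4-C5 forms. C9-N1 drops to a single bond, and so does C2-C5. The product ring has five atoms: C9, N1, O4, C5 and C2.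

How high is the climb? The forecaster reasoned that trading pi bonds for sigma bonds should release energy. It reasoned that the tertiary carbon C5 should push the barrier up. The forecaster thought the difluoromethyl group should help the interaction with the nitrone oxygen. The forecaster expected the vinyl group on C9 to lose its conjugation, and that loss should make the reaction less downhill.

Now I need an energy. Energies are given in electronic energy at ωB97M-V/def2-TZVP//B3LYP-D3(BJ)/def2-SVP in the gas phase and a barrier is counted from the separated molecules, unless something else is named.

I start from the bare electronic energy. The calculation gives a barrier that comes to 12.4 kcal/mol in electronic energy above the separated molecules at ωB97M-V/def2-TZVP//B3LYP-D3(BJ)/def2-SVP in the gas phase.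

On the height of this climb: the blind forecast of 18.5 kcal/mol for the barrier in electronic energy above the separated molecules at ωB97M-V/def2-TZVP//B3LYP-D3(BJ)/def2-SVP in the gas phase was 6.1 kcal/mol too high.

I move through the kinds of energy one at a time. Zero-point energy comes in, and I get a barrier that comes to 13.6 kcal/mol in electronic energy with zero-point energy above the separated molecules at ωB97M-V/def2-TZVP//B3LYP-D3(BJ)/def2-SVP in the gas phase. Enthalpy is next, with a barrier that comes to 12.9 kcal/mol in enthalpy above the separated molecules at ωB97M-V/def2-TZVP//B3LYP-D3(BJ)/def2-SVP in the gas phase.

The next kind of barrier is the one that governs the rate of the step: the full thermodynamic cost of reaching the saddle point from the starting state at a given temperature.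

The harmonic treatment yields a barrier that comes to 27.7 kcal/mol in free energy (harmonic, 1 atm) above the separated molecules at ωB97M-V/def2-TZVP//B3LYP-D3(BJ)/def2-SVP in the gas phase. Treating the low modes apart, I arrive at a barrier that comes to 28.0 kcal/mol in free energy (low modes after Grimme, 1 atm) above the separated molecules at ωB97M-V/def2-TZVP//B3LYP-D3(BJ)/def2-SVP in the gas phase. Now the standard state. The harmonic value becomes a barrier that comes to 25.8 kcal/mol in free energy (harmonic, 1 M) above the separated molecules at ωB97M-V/def2-TZVP//B3LYP-D3(BJ)/def2-SVP in the gas phase. The low-mode treatment in that state leaves me with a barrier that comes to 26.1 kcal/mol in free energy (low modes after Grimme, 1 M) above the separated molecules at ωB97M-V/def2-TZVP//B3LYP-D3(BJ)/def2-SVP in the gas phase.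

Where do I start counting? The two partners can settle into a complex on the way in. Counted from there, I find a barrier that comes to 20.4 kcal/mol in electronic energy above the complex of the two partners at ωB97M-V/def2-TZVP//B3LYP-D3(BJ)/def2-SVP in the gas phase. Its free-energy counterpart is a barrier that comes to 23.1 kcal/mol in free energy (harmonic, 1 M) above the complex of the two partners at ωB97M-V/def2-TZVP//B3LYP-D3(BJ)/def2-SVP in the gas phase.

Now I put the two zeros side by side. Counted from the complex of the two partners the barrier in electronic energy at B3LYP-D3(BJ)/def2-SVP in the gas phase is 12.1 kcal/mol higher than counted from the separated molecules. One caution: in a basis of this size each partner borrows the other's basis functions once the two are close, which lowers the complex and the transition state by a few kcal/mol against the separated molecules (basis-set superposition).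

Where does the step lead? It ends at the isoxazolidine ring.

The step has a reaction energy of -34.5 kcal/mol in electronic energy between the separate, relaxed molecules of the two sides at ωB97M-V/def2-TZVP//B3LYP-D3(BJ)/def2-SVP in the gas phase.

The blind forecast of -25.0 kcal/mol for the reaction energy in electronic energy between the separate, relaxed molecules of the two sides at ωB97M-V/def2-TZVP//B3LYP-D3(BJ)/def2-SVP in the gas phase was 9.5 kcal/mol too high.

The path has a reaction energy of -21.0 kcal/mol in electronic energy between the minima at the two ends of the path at ωB97M-V/def2-TZVP//B3LYP-D3(BJ)/def2-SVP in the gas phase.

The same path also shows a reaction energy of -11.2 kcal/mol in electronic energy between the minima at the two ends of the path at B3LYP-D3(BJ)/def2-SVP in the gas phase.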